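How high is the barrier to turning this amide over? We start at the drawing: `c1c(F)c[cH:6][c:4](c1)[NH:5][C:3](=[O:7])/C(C)=[N:1]/NC(c1ccc(cc1)-n1cccc1)=O`. We see C3 bonded to O7, to N5 and to an imine carbon that carries a methyl group. That imine carbon is double-bonded to N1, which leads on through another nitrogen to a benzoyl group bearing a pyrrole ring. N5 carries H5 and the ring atom C4, and a fluorine sits across that benzene ring from C4. The moving part is C3-N5. The motion is a turn about the bond from carbon to nitrogen of an N-aryl amide. We keep our eyes on the atoms at each end of that bond. Both geometries and energies are those of a neural network potential, OrbMol v2. The side of O7 is held by H5 before the turn and by C4 after the turn.

The forecaster saw the drawing, the type of step and a note on the start, and no number. The forecaster read the start as the less favoured cis amide, with the aryl ring crowded against the imine carbon's side, and the end as the ordinary trans amide. There, H5 pointed toward the imine side and could reach N1 in a weak contact, while the ring could lie flat and let the hydrogen on C6 touch O7, so the step looked downhill. The forecaster added the intrinsic leaning of an anilide toward the trans form to the gain from that contact and from the carbonyl and imine groups no longer opposing each other. The hydrazone arm pointed away from the amide and seemed to bias neither form. For the barrier, the forecaster reasoned that the donation from the nitrogen into the carbonyl had to break, weakened already by competition from the aryl ring and strengthened somewhat by the electron-poor acyl group, and counted up from the trans side before taking off the head start of the cis form. At the transition state, N5 was pictured as pyramidalised, with the C3-N5 bond stretched as its double-bond character went.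

Now we turn to the calculation. Gas-phase electronic energy is meant, measured from the starting form, save where noted. We compute a saddle point 14.6 kcal/mol above the start in electronic energy and a free energy barrier of 14.1 kcal/mol at 298 K and one atmosphere (low modes treated after Grimme). One starting conformer lies behind the barrier. The forecast of 12.5 kcal/mol for the barrier in electronic energy ended up 2.1 kcal/mol too low. That leaves 22.5 kcal/mol in electronic energy for the reverse step. Counted from the start, the final form is 7.9 kcal/mol lower in electronic energy. In free energy at 298 K, end minus start is -7.1 kcal/mol. The guess of -6.0 kcal/mol for the end minus the start in electronic energy ended up 1.9 kcal/mol too high. OrbMol v2 approximates ωB97M-V in def2-TZVPD.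

Now we walk along the bond itself. C3-N5 is 1.36 Å before the turn, 1.43 Å at the saddle point and 1.35 Å after the turn. For the axis at the saddle point the guess, 1.43 Å, equals what was computed. C3-O7 is 1.20 Å in the transition state, against 1.22 Å before the turn and 1.22 Å after the turn. At the transition state the angle sum at N5 comes to about 340°; it is 358° before the turn and 360° after the turn. The torsion angle O7-C3-N5-H5 passes from about 0° before the turn to 69° at the saddle and to about 180° after the turn. At the saddle point the dihedral angle O7-C3-N5-C4 comes to -64°; it is about -165° before the turn and about 0° after the turn. At the saddle point H5 and C4 straddle the carbonyl plane and lean toward O7. N5-C4 turns as well on the way. At the saddle point the tilt about N5-C4, counted from flat, comes to about 35°; it is about 65° before the turn and about 0° after the turn. The contact H5···N1 is 3.8 Å before the turn, 3.3 Å in the transition state and 2.1 Å after the turn. Just one of the two paths over the top was computed.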